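`C/[CH:4]=[CH:3]/[CH-:8][N+:6]#[C:2]c1ccc([N+](=O)[O-])cc1>>C[C@@H:4]1[CH:3]=[CH:8][N:6]=[C:2]1c1ccc([N+](=O)[O-])cc1`

`Cc1ccc([C:2]#[N+:6][CH-:8]/[CH:3]=[CH:4]/C)cc1>>Cc1ccc([C:2]2=[N:6][CH:8]=[CH:3][C@@H:4]2C)cc1`

The two reactions drawn here belong to one class: read from left to right, each is a 1,5-electrocyclisation of a C-vinyl nitrile ylide.

Both the 4-nitrophenyl member and the 4-methylphenyl member share one open chain of five reacting atoms: C4, C3, C8, N6 and C2, in that order. C4 carries a methyl group and a hydrogen, and C3-C4 is drawn as a double bond. C3 is singly bonded to C8, which carries a hydrogen and the formal negative charge. N6 carries the formal positive charge and is triply bonded to C2. The one bond that forms is C2-C4, which joins the ends of the chain and closes a five-membered ring of C2, N6, C8, C3 and C4. No bond breaks as drawn. C3-C4 drops to a single bond and C8-C3 rises to a double bond, and C2-N6, drawn triple in the reactant, is drawn double in the product. The formal charges on C8 and N6 are absent from the drawn product. The one group that is changed is the aryl ring on C2, an atom that gains a bond: it is 4-nitrophenyl in the 4-nitrophenyl member and 4-methylphenyl in the 4-methylphenyl member. The nitro group, or the methyl group of that ring, stands further off, at the ring position opposite the carbon joined to C2. In each product, C2 bears this aryl ring, and C4 is a stereocentre drawn with one configuration, bearing its methyl group and hydrogen.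

Two barriers that lie 1.0 kcal/mol or less apart count as too close to call; no structure is optimised anew in the solvent model: the geometries are the gas-phase ones; every barrier below is an electronic energy at B3LYP-D3(BJ)/def2-SVP; both members' barriers are counted from the reactant at its lowest located minimum. In the gas phase, the 4-nitrophenyl member has a barrier of 12.5 kcal/mol and the 4-methylphenyl member one of 12.0 kcal/mol: the two lie 0.5 kcal/mol apart, too close to call. The 4-nitrophenyl member comes to a barrier of 12.9 kcal/mol in a conductor-like polarizable continuum model of acetonitrile, the 4-methylphenyl member to one of 11.7 kcal/mol, a gap of 1.2 kcal/mol with the 4-methylphenyl member as the lower. The change from the gas phase to the conductor-like model of acetonitrile moves the 4-nitrophenyl member's barrier by +0.4 kcal/mol and the 4-methylphenyl member's by -0.3 kcal/mol; the 4-methylphenyl member's barrier less the 4-nitrophenyl member's makes a gap of -0.5 kcal/mol before the change and of -1.2 kcal/mol after, a move of 0.7 kcal/mol. Among 121 counted pairs that 108 reactions of the class form, a barrier's move has a median size of 0.3 kcal/mol, a gap's move one of 0.3 kcal/mol, and eight of ten gaps move by no more than 0.6 kcal/mol; where the gap is called in the gas phase, in 58 pairs, the order holds in the conductor-like model of acetonitrile in 49, turns in none and is too close to call in 9; this pair is one of those counted. With a further pair of the class in view, the estimate of the gap in the conductor-like model of acetonitrile is the gap in the gas phase, to within 0.6 kcal/mol in eight cases of ten; the barriers themselves move no further in this class: 0.3 kcal/mol in the median against 0.3 kcal/mol; these numbers leave aside how near the continuum model comes to the truth. With 0.7 kcal/mol, the move of this pair's gap lies beyond the allowance of 0.6 kcal/mol; in the gas phase the two are too close to call; in the conductor-like model of acetonitrile the 4-methylphenyl member has the lower barrier.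

How often such an estimate holds was counted on some computed cases of the class; for further cases it may hold less often.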